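I have `[C-]#[N+]CC(=O)O` before me. With labels it reads `O[C:8](=[O:7])[CH2:6][N+:1]#[C-:5]`. I read it atom by atom. C5 is the terminal carbon and bears the formal minus. N1 bears the formal plus and is triply bonded to C5. N1 is singly bonded to the methylene carbon C6. C6 is bonded to the carboxyl carbon C8. C8 has a double bond to O7 and a hydroxyl group besides. What does the opening step change? In step 1 O7-C5 forms and C6-N1 breaks.

I commit to that and draw the result. In the reactant the two-atom unit is attached to the methylene carbon by its nitrogen. In the product it is attached to the former carbonyl oxygen by its carbon. That gives `C=C(O)OC#N`, with labels `O[C:8]([O:7][C:5]#[N:1])=[CH2:6]`. I check the drawing. O7-C5 is the new bond. C6-N1 is lost. C8-O7 drops to a single bond. C8-C6 rises to a double bond. C6 is now a terminal methylene. C5 and N1 make a cyano group, and no formal charges are drawn. I count hydrogens: two on C6 and one on the hydroxyl oxygen, on both sides. Each side is one molecule, and no ring is drawn in either.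

How high is the climb? I need the conventions for that. At B3LYP-D3/TZVP in the gas phase, all energies are electronic energies, without zero-point or thermal corrections; a barrier counts from the molecule before its step, optimised on its own. The energies are the RGD1 data set's own, at B3LYP-D3/TZVP; the set tied each saddle point to its reaction by a trained classifier and reports no path followed from any of them at a DFT level; bond orders and charges are ours, at B3LYP-D3(BJ)/def2-SVP on its geometries. The data set lists step 1 in the opposite direction: there the side told here as the reactant is listed as the product, and the barrier told here is counted from the data set's own energies of the saddle point and of that side. The computed result is a barrier of 79.5 kcal/mol for step 1. Between the two sides the calculation finds a reaction energy of 23.2 kcal/mol for step 1. The way back has a reverse barrier of 56.3 kcal/mol for step 1.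

Now the saddle point itself. How far has each bond come there? A word on terms: by bond order is meant the Wiberg bond order in the IAO basis, by charge the IAO charge, at B3LYP-D3(BJ)/def2-SVP on the data set's geometries. The optimised structure has lengths of 1.92 Å for C6-N1 and 1.42 Å for O7-C5 at the saddle point of step 1. The breaking bond comes with a C6-N1 bond order of 0.54, the forming bond with an O7-C5 bond order of 0.95. The two bonds of the carboxyl frame show a C8-O7 bond order of 1.18 and a C8-C6 bond order of 1.32.

The labels are carried from one step into the next, so that an atom has one label throughout. Where a molecule has several like atoms, which of them gets the label is our convention, no finding.

Now I take `[CH2:6]=[C:8](O)[O:7][C:5]#[N:1]` as the reactant of the second step. C5 is attached to O7. C6 is the methylene end of the double bond, two bonds from O7 across C8. What changes here? In step 2 C6-C5 forms and O7-C5 breaks. The reacting atoms C5, O7, C8 and C6 form a ring of four atoms at the saddle point.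

I commit and draw. In the product the cyano carbon is bonded to the methylene carbon. That gives `N#CCC(=O)O`, with labels `O[C:8](=[O:7])[CH2:6][C:5]#[N:1]`. I check the drawing. C6-C5 is the new bond. O7-C5 is lost. C8-O7 rises to a double bond. C8-C6 drops to a single bond. The carboxyl group is drawn whole, and C6 is a methylene between it and the cyano group. The hydrogens are where they are in the reactant: two on C6, one on the hydroxyl oxygen.

How high is this climb? For this step the calculation gives a barrier of 48.0 kcal/mol for step 2. With it comes a reaction energy of -45.6 kcal/mol for step 2. The way back shows a reverse barrier of 93.6 kcal/mol for step 2. At its saddle point I find lengths of 1.92 Å for C6-C5 and 1.50 Å for O7-C5 at the saddle point of step 2. The forming bond has a C6-C5 bond order of 0.48, the breaking bond an O7-C5 bond order of 0.75. The frame shows a C8-O7 bond order of 1.23 and a C8-C6 bond order of 1.26.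

Both steps are told. From the first structure to the last, by the labels: C6-C5 is there at the end and was not at the start; C6-N1 was there at the start and is not at the end; O7-C5 forms and breaks again on the way.

Now the energies of the whole road. Are there other steps out of the middle molecule? I leave that as a question. What may I say of two entries laid end to end? The numbers do not say that a molecule would take this road: the data set holds each step as an entry of its own, and the joining is ours: one entry's product is the next entry's reactant, and its energies in the two entries agree within 0.05 kcal/mol.

I begin with where the points lie on one common scale. The saddle point of step 2 lies 71.2 kcal/mol above the starting molecule: the product of step 1 lies 23.2 kcal/mol above the starting molecule, and step 2's barrier of 48.0 kcal/mol comes on top of that. This chain ends 22.4 kcal/mol below the starting molecule.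

Then I ask which step and which point stand out. Judged by electronic energy, step 1 is the slowest step of this chain: its barrier, 79.5 kcal/mol, is the largest, and it is also the largest rise to any later saddle point. The saddle point of step 1, 79.5 kcal/mol above the starting molecule, is the highest point of this chain.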